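On seeing `C[N@H+:7](c1ccc(Cl)cc1)[BH3-:5].[CH2:3]=[O:1]>>C[N:7](c1ccc(Cl)cc1)[BH2:5].[CH3:3][OH:1]`, the forecaster thought that this open and strongly polarized carbonyl group should accept a hydride easily. As drawn, from left to right, this step is a transfer of two hydrogens from an amine borane to a carbonyl group. Partner A is `[BH3-:5][N@H+:7](C)c1ccc(Cl)cc1`, which bears B5, N7, H7 and H5, and partner B is `[CH2:3]=[O:1]`, which bears O1 and C3. Four bonds are marked for change in the drawing: H7-O1 and H5-C3 form, while H7-N7 and B5-H5 break. N7 carries a methyl group and a para-chlorophenyl ring as well as H7 and B5.

What should that ring do? The forecaster reasoned that it would pull electron density away from the nitrogen. That pull should make H7-N7 more acidic and favour the transfer of H7, but it should also leave the hydride on boron less nucleophilic. The forecaster judged that these influences would roughly offset each other, and it guessed a value for the barrier from that balance.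

And the geometry of the saddle point? The forecaster pictured the motion of H5 running ahead of the motion of H7. It reasoned that B5-H5 would already be stretched, while H7 would still be mostly bound to N7 and H7-O1 would remain long. The forecaster reasoned that a strongly exothermic step would pull the transition state toward the reactant side. It concluded that the barrier and the advanced hydride motion would balance that pull, and that the transition state would be central.

Each of these claims needs its own test, and the height of the climb comes up for testing at the outset. What follows is electronic energy at ωB97M-V/def2-TZVP on geometries from B3LYP-D3(BJ)/def2-SVP in the gas phase, with each barrier counted from the complex of the two partners, wherever nothing else is named. The calculation gives a 12.7 kcal/mol barrier above the complex of the two partners, in electronic energy at ωB97M-V/def2-TZVP//B3LYP-D3(BJ)/def2-SVP in the gas phase. The blind forecast of 21.0 kcal/mol for the barrier in electronic energy above the complex of the two partners at ωB97M-V/def2-TZVP//B3LYP-D3(BJ)/def2-SVP in the gas phase proved 8.3 kcal/mol too high.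

Does anything lie between the two ends? The path has a single stage. What separates those ends in energy? The step as drawn carries a -23.3 kcal/mol reaction energy between the minima at the two ends of the path, in electronic energy at ωB97M-V/def2-TZVP//B3LYP-D3(BJ)/def2-SVP in the gas phase. Which frontier pairing of the partners lies closer? The gap from the HOMO of partner A to the LUMO of partner B at B3LYP-D3(BJ)/def2-SVP, 5.7 eV, is smaller than the gap from the HOMO of partner B to the LUMO of partner A at B3LYP-D3(BJ)/def2-SVP, 6.3 eV.

Now the distances, one hydrogen at a time. For H5 the optimised geometry offers a B5-H5 distance of 1.22 Å at the reactant end of the path, then a B5-H5 distance of 1.37 Å at the transition state. The forecast of 1.40 Å for B5-H5 proved 0.03 Å too long, which counts as a hit. On its way to carbon, H5 stands at an H5-C3 distance of 1.40 Å, and the path closes with an H5-C3 distance of 1.11 Å at the product end of the path.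

What about H7? Its computed path opens with an H7-N7 distance of 1.03 Å at the reactant end of the path, then comes an H7-N7 distance of 1.12 Å at the transition state. Toward oxygen the same structure has an H7-O1 distance of 1.41 Å. The forecast of 1.55 Å for H7-O1 proved 0.14 Å too long.

Which motions make up the passage across the saddle? The structure there has a single imaginary frequency of 571i cm-1. H5-C3 makes up 46% of the stretching of the four forming and breaking bonds in the imaginary mode, and H7-O1 makes up 23% of the stretching of the four forming and breaking bonds in the imaginary mode.

Where does the charge sit, and how far has each bond come in its change? Answering both needs a definition. The charges are IAO charges and the bond orders are of Wiberg's kind, in the IAO basis, at B3LYP-D3(BJ)/def2-SVP. At O1 the calculation has a charge of -0.36 e on O1 at the reactant end of the path, then a charge of -0.54 e on O1 at the transition state. At B5 it has a charge of -0.35 e on B5 at the reactant end of the path, then a charge of -0.17 e on B5 at the transition state.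

The bond orders at the saddle point come next, pair by pair. The bond order of H5-C3 at the transition state, 0.42, is larger than that of H7-O1, 0.26. The bond order of H7-N7 at the transition state, 0.62, is larger than that of B5-H5, 0.53. Set against the two ends of the path, these values give each bond its progress. H5-C3 has covered 44% of the way to its product bond order at the transition state, and B5-H5 has covered 46% of the way to its product bond order. H7-O1 has covered 24% of the way to its product bond order, and H7-N7 has covered 24% of the way to its product bond order. On average the four forming and breaking bonds stand at 35% of their change in bond order. The blind forecast that the transition state would be central does not hold: the saddle point is early.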